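`CN(C)C(=O)c1cccc[c:7]1[N+:5]#[C-:4]`

How high is the barrier of this step, and what does each kind of energy make of it? The ring carbon C7 carries the isocyano group through N5, the terminal C4 is bound to N5 alone, and the ring carbon next to C7 carries the dimethylamide group. The step as drawn is `CN(C)C(=O)c1cccc[c:7]1[N+:5]#[C-:4]>>CN(C)C(=O)c1cccc[c:7]1[C:4]#[N:5]`. As drawn, from left to right, this step is a rearrangement of an isocyanide to a nitrile. C7-C4 forms and C7-N5 breaks, while C4 and N5 stay bonded to each other.

The forecaster pictured one concerted shift with C7 bridging N5 and C4. The forecaster reasoned that the nitrile gives every atom a normal valence, so that the step should run strongly downhill. The forecaster expected the ring to spread charge from C7 in the bridged arrangement, which should bring the barrier somewhat below that of alkyl groups. The forecaster judged the net electronic effect of the dimethylamide group on the barrier to be small. The forecaster assumed that the ring conjugates alike with both groups, so that it should hardly change the reaction energy. The forecaster concluded with one value for the barrier and one for the reaction energy.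

A convention comes first: unless something else is named, an energy here is an electronic energy at ωB97M-V/def2-TZVP on geometries from B3LYP-D3(BJ)/def2-SVP in the gas phase, and a barrier is counted from the reactant at its lowest located minimum. For the passage of C7 from N5 to C4, the calculation gives a barrier in electronic energy above the reactant at its lowest located minimum at ωB97M-V/def2-TZVP//B3LYP-D3(BJ)/def2-SVP in the gas phase that comes to 37.5 kcal/mol. The blind forecast of 38.0 kcal/mol for the barrier in electronic energy above the reactant at its lowest located minimum at ωB97M-V/def2-TZVP//B3LYP-D3(BJ)/def2-SVP in the gas phase was 0.5 kcal/mol too high, which counts as a hit.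

Now the kinds of energy in turn. Zero-point energy is the vibrational energy that a molecule keeps even in its lowest state. Including it yields a barrier in electronic energy with zero-point energy above the reactant at its lowest located minimum at ωB97M-V/def2-TZVP//B3LYP-D3(BJ)/def2-SVP in the gas phase that comes to 35.6 kcal/mol. The next kind brings a barrier in enthalpy above the reactant at its lowest located minimum at ωB97M-V/def2-TZVP//B3LYP-D3(BJ)/def2-SVP in the gas phase that comes to 35.6 kcal/mol. Then comes a barrier in free energy (harmonic, 1 atm) above the reactant at its lowest located minimum at ωB97M-V/def2-TZVP//B3LYP-D3(BJ)/def2-SVP in the gas phase that comes to 35.4 kcal/mol. Going from electronic energy to free energy (harmonic, 1 atm) at B3LYP-D3(BJ)/def2-SVP in the gas phase lowers the barrier, counted from the reactant at its lowest located minimum, by 2.0 kcal/mol. Treating the low modes separately leads to a barrier in free energy (low modes after Grimme, 1 atm) above the reactant at its lowest located minimum at ωB97M-V/def2-TZVP//B3LYP-D3(BJ)/def2-SVP in the gas phase that comes to 35.6 kcal/mol. The other standard state brings a barrier in free energy (harmonic, 1 M) above the reactant at its lowest located minimum at ωB97M-V/def2-TZVP//B3LYP-D3(BJ)/def2-SVP in the gas phase that comes to 35.4 kcal/mol and a barrier in free energy (low modes after Grimme, 1 M) above the reactant at its lowest located minimum at ωB97M-V/def2-TZVP//B3LYP-D3(BJ)/def2-SVP in the gas phase that comes to 35.6 kcal/mol.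

The two ends of the step remain to be compared, and for them the computed result is a reaction energy of -19.7 kcal/mol in electronic energy between the separate, relaxed molecules of the two sides at ωB97M-V/def2-TZVP//B3LYP-D3(BJ)/def2-SVP in the gas phase. The blind forecast of -21.0 kcal/mol for the reaction energy in electronic energy between the separate, relaxed molecules of the two sides at ωB97M-V/def2-TZVP//B3LYP-D3(BJ)/def2-SVP in the gas phase was 1.3 kcal/mol too low, which counts as a hit.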